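What becomes of these two molecules, atom by atom, when they react?

Let us take it slowly and start with the groups on the reacting atoms, as drawn: `O=[C:9]=[CH:8]C(F)(F)F.CCO[CH:6]=[CH2:2]>>CCO[C@H:6]1[C@H:8](C(F)(F)F)[C:9](=O)[CH2:2]1`. The step drawn here, read from left to right, is a [2+2] cycloaddition of a ketene with an alkene to a cyclobutanone.

The left side holds two separate molecules. The ketene, `O=[C:9]=[CH:8]C(F)(F)F`, has a chain of two carbons ending in oxygen: C9 bears that oxygen by a double bond, carries no hydrogen, and is double-bonded to C8. C8 bears one hydrogen and the trifluoromethyl group. The partner, `[CH2:2]=[CH:6]OCC`, is ethyl vinyl ether. Its C6 bears one hydrogen and the ethoxy group, and C6 is double-bonded to C2, a methylene end with two hydrogens.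

The right side holds one molecule, `CCO[C@@H:6]1[CH2:2][C:9](=O)[C@H:8]1C(F)(F)F`, with a four-membered ring. Two bonds are new on this side: C8-C6 forms, and C9-C2 forms. C8-C9 drops to a single bond, and C2-C6 drops to a single bond. Read in order, the ring runs C6, C8, C9, C2, with C9 as the carbonyl carbon. The ethoxy group on C6 and the trifluoromethyl group on C8 now stand on neighbouring ring atoms, and the drawing gives each of these two atoms a defined configuration.

The comparison is of electronic energies in the gas phase; both levels are run on one set of geometries, from B3LYP-D3(BJ)/def2-SVP; by reaction energy is meant the difference between the separate, relaxed molecules of the two sides. The reaction energy of this step is -24.1 kcal/mol at M06-2X/def2-TZVP, -26.7 kcal/mol at ωB97M-V/def2-TZVP: a shift of -2.6 kcal/mol. Over 85 counted steps of this class, the same change of level shifts the reaction energy by -2.9 kcal/mol in the median, by -3.6 kcal/mol to -2.5 kcal/mol in eight of ten; this step, one of those counted, lies inside that span. For a further step in this class, the reaction energy at ωB97M-V/def2-TZVP is estimated as the one at M06-2X/def2-TZVP less 2.9 kcal/mol, usually to within 0.7 kcal/mol, that span's farthest reach from its median; the margin tells how well the one level can stand in for the other in this class, not how accurate either is. Applied to this step, the rule turns -24.1 kcal/mol into -27.0 kcal/mol (less 2.9 kcal/mol), where ωB97M-V/def2-TZVP gives -26.7 kcal/mol, a gap of 0.3 kcal/mol, inside the margin.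

How often such an estimate holds was counted on some computed cases of the class; for further cases it may hold less often.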